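The ring in which the bonds change has five atoms at the saddle point of the step `O=[N+]([O-])c1ccc([N:7]=[N+:2]=[N-:6])cc1.O=C1NC(=O)[CH:4]=[CH:3]1>>O=C1NC(=O)[C@@H:4]2[N:6]=[N:2][N:7](c3ccc([N+](=O)[O-])cc3)[C@H:3]12`: N7, N2 and N6 from the azide chain, C3 and C4 from the carbon-carbon double bond. The step drawn here, read from left to right, is a 1,3-dipolar cycloaddition of an azide to an alkene. The drawn structures show two bonds that form, N7-C3 and N6-C4. N7 is the nitrogen that carries the benzene ring with the nitro group, and N6 is the end nitrogen of the chain. C3-C4 drops to a single bond, and N7-N2 drops to a single bond as well.

A barrier for this step is a barrier at some level, so what has to be known first is where the structures come from. The saddle point and the minima on both sides were optimised at B3LYP-D3(BJ)/def2-SVP, and each other level here is a single point on those geometries. Two questions are then open. How high is the barrier at each level, and what is the reaction energy there? How far does each barrier differ from the one at the level of the geometries?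

Begin with the level of the geometries. Unless something else is named, an energy here is an electronic energy at B3LYP-D3(BJ)/def2-SVP in the gas phase and a barrier is counted from the separated molecules. The climb to the saddle point comes to a 9.5 kcal/mol barrier at B3LYP-D3(BJ)/def2-SVP in the gas phase, in electronic energy, above the separated molecules. For the whole step, the calculation gives a -27.4 kcal/mol reaction energy at B3LYP-D3(BJ)/def2-SVP in the gas phase, in electronic energy, between the separate, relaxed molecules of the two sides.

The next level to question is B3LYP-D3(BJ)/6-31G(d), which carries another basis set. Here the step has an 8.6 kcal/mol barrier at B3LYP-D3(BJ)/6-31G(d)//B3LYP-D3(BJ)/def2-SVP in the gas phase, in electronic energy, above the separated molecules. Its reaction energy appears as a -28.6 kcal/mol reaction energy at B3LYP-D3(BJ)/6-31G(d)//B3LYP-D3(BJ)/def2-SVP in the gas phase, in electronic energy, between the separate, relaxed molecules of the two sides. What is the shift in the barrier? With B3LYP-D3(BJ)/def2-SVP as the reference, B3LYP-D3(BJ)/6-31G(d)//B3LYP-D3(BJ)/def2-SVP moves the barrier, counted from the separated molecules, by no more than 0.9 kcal/mol, in electronic energy in the gas phase: the two values count as about the same.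

Now another name: PBE0-D3(BJ)/def2-TZVP. What stands at the saddle point this time? The climb comes out as a 13.3 kcal/mol barrier at PBE0-D3(BJ)/def2-TZVP//B3LYP-D3(BJ)/def2-SVP in the gas phase, in electronic energy, above the separated molecules. The whole step comes with a -28.9 kcal/mol reaction energy at PBE0-D3(BJ)/def2-TZVP//B3LYP-D3(BJ)/def2-SVP in the gas phase, in electronic energy, between the separate, relaxed molecules of the two sides. And the shift? With B3LYP-D3(BJ)/def2-SVP as the reference, PBE0-D3(BJ)/def2-TZVP//B3LYP-D3(BJ)/def2-SVP gives a barrier, counted from the separated molecules, that is 3.8 kcal/mol higher, in electronic energy in the gas phase.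

Two levels are left, ωB97X-D/def2-SVP and ωB97X-D/def2-TZVP, one name with two basis sets. Take the def2-SVP entry of the pair, the one named first. For it the step has a 13.4 kcal/mol barrier at ωB97X-D/def2-SVP//B3LYP-D3(BJ)/def2-SVP in the gas phase, in electronic energy, above the separated molecules. Across the step, the computed value is a -33.8 kcal/mol reaction energy at ωB97X-D/def2-SVP//B3LYP-D3(BJ)/def2-SVP in the gas phase, in electronic energy, between the separate, relaxed molecules of the two sides. How large is its shift? With B3LYP-D3(BJ)/def2-SVP as the reference, ωB97X-D/def2-SVP//B3LYP-D3(BJ)/def2-SVP gives a barrier, counted from the separated molecules, that is 3.9 kcal/mol higher, in electronic energy in the gas phase.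

The last question goes to the second of the pair. The climb to the saddle point is now an 18.6 kcal/mol barrier at ωB97X-D/def2-TZVP//B3LYP-D3(BJ)/def2-SVP in the gas phase, in electronic energy, above the separated molecules. The step as a whole carries a -26.3 kcal/mol reaction energy at ωB97X-D/def2-TZVP//B3LYP-D3(BJ)/def2-SVP in the gas phase, in electronic energy, between the separate, relaxed molecules of the two sides. What stands against the level of the geometries? With B3LYP-D3(BJ)/def2-SVP as the reference, ωB97X-D/def2-TZVP//B3LYP-D3(BJ)/def2-SVP gives a barrier, counted from the separated molecules, that is 9.1 kcal/mol higher, in electronic energy in the gas phase.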